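`CCC[C:8](CCC)=[O+:7][O-:2].C[OH:6]>>CCC[C:8](CCC)([O:7][OH:2])[O:6]C`

`CCC[C:8](CCC)=[O+:7][O-:2].[OH2:6]>>CCC[C:8](CCC)([O:7][OH:2])[OH:6]`

Taken from left to right as drawn, each of the two reactions is an addition of the O-H bond of a single water or alcohol molecule across a carbonyl oxide, computed in the gas phase.

Both reactions have the same carbonyl oxide on the left-hand side, in which C8 carries two propyl chains and a double bond to O7; O7 bears a formal positive charge and is joined to O2, which bears a formal negative charge. Its partner there is methanol in the methyl member and water in the hydrogen member, each with the bond O6-H6. The right-hand side of each reaction holds a single molecule: C8 is bonded to the two propyl chains, to O6 and to O7, O2 now carries the former H6, and neither O7 nor O2 bears a formal charge. The bonds new on the right-hand side are C8-O6 and O2-H6; O6-H6 is gone, and C8-O7 drops to a single bond. The one group changed from one member to the other is the group on O6: methyl in the methyl member, and in the hydrogen member the hydrogen other than H6. On both sides it sits on O6, itself an atom whose bonds change: on the left-hand side O6 shares it with H6, on the right-hand side with C8.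

The four numbers rest on the structures optimised at B3LYP-D3(BJ)/def2-SVP; gas phase and electronic energy are common to the four reaction energies; right-hand side less left-hand side, taken between the separate, relaxed molecules of the two sides: that is either member's reaction energy; lower means further towards the negative; at 1.0 kcal/mol or less apart, two reaction energies are too close to call.

The methyl member's reaction energy at B3LYP-D3(BJ)/def2-SVP amounts to -43.3 kcal/mol, the hydrogen member's to -43.7 kcal/mol, 0.4 kcal/mol from each other: no lower member is named.

At ωB97M-V/def2-TZVP, -43.2 kcal/mol is computed as the reaction energy of the methyl member, -41.6 kcal/mol as that of the hydrogen member: the methyl member is lower in reaction energy by 1.6 kcal/mol.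

Subtracting the methyl member's reaction energy from the hydrogen member's gives the energy of a formal exchange: the hydrogen member's reaction forwards, the methyl member's backwards.

From B3LYP-D3(BJ)/def2-SVP to ωB97M-V/def2-TZVP, +0.1 kcal/mol is the shift of the methyl member's reaction energy and +2.1 kcal/mol that of the hydrogen member's; the difference was -0.4 kcal/mol and becomes +1.6 kcal/mol: a change of 2.0 kcal/mol.

From 95 reactions of this class 132 pairs were formed and counted: a pair's difference changes by a median of 1.2 kcal/mol, against 1.4 kcal/mol for a reaction energy alone, both as sizes; in eight pairs out of ten the change is 1.9 kcal/mol or less; a lower member can be named at B3LYP-D3(BJ)/def2-SVP in 87 pairs: at ωB97M-V/def2-TZVP the same member is lower in 73, the other in 1, and the call is too close in 13; this pair is one of the pairs counted for the class.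

In the case of one more pair from this class, the difference at ωB97M-V/def2-TZVP can be put equal to the one at B3LYP-D3(BJ)/def2-SVP, a rule that is off by 1.9 kcal/mol or less eight times out of ten; the lower member stays the lower in 73 of 87 pairs that can be ranked; single reaction energies are shifted more, but less than twice as much: 1.4 kcal/mol against 1.2 kcal/mol in the median; agreement between the two settings is counted; the accuracy of either level is a separate matter.

The rule, applied to this pair, misses by 2.0 kcal/mol, outside the 1.9 kcal/mol allowed; the call is too close at B3LYP-D3(BJ)/def2-SVP; at ωB97M-V/def2-TZVP the lower reaction energy belongs to the methyl member.

How often such an estimate holds was counted on some computed cases of the class; for further cases it may hold less often.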